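`[RhH2+:1]<-1(<-[OH]C)(<-[P:6](C)(C)C)(<-[CH2:5]=[CH:3]1C[C@@H]1C(=O)OC[C@H]1NCc1ccccc1)<-[P:4](C)(C)C`

On both sides of the step the lactone ring of five atoms, its benzylamino group and the methylene link to C3 stay intact: `[RhH2+:1]<-1(<-[OH]C)(<-[P:6](C)(C)C)(<-[CH2:5]=[CH:3]1C[C@@H]1C(=O)OC[C@H]1NCc1ccccc1)<-[P:4](C)(C)C>>[RhH+:1](<-[OH]C)(<-[P:6](C)(C)C)([C@@H:3](C[C@@H]1C(OC[C@H]1NCc1ccccc1)=O)[CH3:5])<-[P:4](C)(C)C`. The step is a hydride shift from a cationic rhodium dihydride to the end carbon of a bound alkene. At the start Rh1 bears two trimethylphosphine ligands and methanol, and H1, a second hydride and the side-on alkene C3-C5 complete its shell. The whole is a cation with one charge, taken without a counterion. The alkene starts lined up with the bond from Rh1 to H1, so no turn is in the barrier. OrbMol v2 (a neural network potential) provided both geometries and energies.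

A blind forecast, given the drawing, the kind of step, a note on the starting form and no number, began from a cationic, closed-shell, six-coordinate metal. The forecaster reasoned that little reorganisation was needed and pictured an early-to-middle, four-centred saddle point. It judged that the remaining hydride and the electron-rich phosphines kept the metal-hydrogen bond reactive, that the positive charge made the alkene electrophilic, and that weakly held methanol cost little room; it therefore looked for a modest barrier, with some crowding once the metal sat on the substituted carbon. It weighed the new carbon-hydrogen and metal-carbon bonds against the lost metal-hydrogen bond and alkene pi bond, and against a five-coordinate, electron-poor product whose open site an agostic, carbonyl or amine contact might partly fill. It settled on a moderately downhill step. It also held that H1 stayed partly bound to the metal during transfer, leaving the metal-hydrogen bond only moderately stretched at the saddle point.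

OrbMol v2 was fitted to ωB97M-V/def2-TZVPD; a small network trained at that level on similar steps corrected the electronic energies. Zero-point energy is not part of the electronic energies, while a hydrogen moves in this step. The zero is the first minimum, with gas-phase electronic energy. The step climbs over a barrier of 3.1 kcal/mol. One starting conformer underlies the barrier. On the barrier the forecaster offered 7.0 kcal/mol, which is 3.9 kcal/mol too high. The second minimum sits 1.6 kcal/mol below the first. The forecast of -6.0 kcal/mol for end minus start proved 4.4 kcal/mol too low. The final form faces an activation barrier of 4.7 kcal/mol for the way back.

Along the path, C5-H1 forms, and Rh1-H1 and Rh1-C5 pass into an agostic contact. Rh1-H1 goes from 1.57 Å in the starting form to 1.62 Å at the top of the barrier and to 1.84 Å in the final form. The guess for Rh1-H1 in the transition structure, 1.70 Å, ended up 0.08 Å too long. At the top of the barrier Rh1-C5 reads 2.25 Å; it is 2.29 Å in the starting form and 2.31 Å in the final form. The saddle-point length of C5-H1 is left out, as the method fixes it less well. C5-H1 is 1.19 Å in the final form. At the end H1 and C5 are held by Rh1 in an agostic contact, which the drawing leaves out. The angle Rh1-H1-C5 runs from 73° in the starting form to about 90° at the top of the barrier and to 97° in the final form. Of the carbons, C3-C5 is 1.37 Å in the starting form, 1.42 Å at the top of the barrier and 1.50 Å in the final form, and Rh1-C3 runs from 2.16 Å at the top of the barrier to 2.07 Å in the final form. The phosphines respond as well: Rh1-P6 passes from 2.40 Å through 2.35 Å at the top of the barrier to 2.26 Å, and Rh1-P4 comes to 2.31 Å at the top of the barrier, against 2.27 Å in the starting form and 2.37 Å in the final form. Forms with the ligands rearranged were not computed.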